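`C/[N:5]=[CH:4]/[C:3](C1CCC1)=[CH:7]\[O:2][C:9](C)=O`

N5-C9 has to be made and O2-C9 has to be broken in `C/[N:5]=[CH:4]/[C:3](C1CCC1)=[CH:7]\[O:2][C:9](C)=O>>C[N:5](/[CH:4]=[C:3](/C1CCC1)[CH:7]=[O:2])[C:9](C)=O`.

The step drawn here, read from left to right, is a 1,5-shift of an acyl group from oxygen to nitrogen.

What is the reactant? Its chain of atoms runs from N5 through C4, C3 and C7 to O2. N5 is an imine nitrogen: it carries a methyl group and is double-bonded to C4. C4 bears one hydrogen and is singly bonded to C3. C3 carries a cyclobutyl ring and is double-bonded to C7. C7 bears one hydrogen and is singly bonded to O2. O2 is the ester oxygen of an acetate group, in which C9 carries a methyl group and a carbonyl oxygen.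

What is the product? It is an amide with an aldehyde group on the same chain. N5 is the amide nitrogen, with three carbon neighbours: C9, C4 and its methyl carbon. O2 is the aldehyde oxygen on C7.

What becomes of the chain between N5 and O2? N5-C4 drops to a single bond. C4-C3 rises to a double bond. C3-C7 drops to a single bond. C7-O2 rises to a double bond.

Only the level of the energy changes: the geometries are those of B3LYP-D3(BJ)/def2-SVP; the comparison is of electronic energies in the gas phase; by reaction energy is meant the difference between the reactant and the product, each at its lowest located minimum.

At B3LYP/def2-SVP this step's reaction energy is -2.1 kcal/mol; at B3LYP-D3(BJ)/def2-SVP it is -4.9 kcal/mol: the reaction energy shifts by -2.8 kcal/mol.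

Over 156 counted steps of this class, the same change of level shifts the reaction energy by -2.9 kcal/mol in the median, by -5.6 kcal/mol to -1.0 kcal/mol in eight of ten; among those counted, this step lies inside that span.

As to a further step of the class, its reaction energy at B3LYP/def2-SVP less 2.9 kcal/mol stands for the one at B3LYP-D3(BJ)/def2-SVP, usually to within 2.7 kcal/mol (how far the span above reaches from its median); such a margin covers the move from one level to the other and says nothing of the error left at the second.

On this step: -2.1 kcal/mol less 2.9 kcal/mol gives -5.0 kcal/mol; at B3LYP-D3(BJ)/def2-SVP the calculation gives -4.9 kcal/mol; 0.1 kcal/mol apart, inside the margin.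

How often such an estimate holds was counted on some computed cases of the class; for further cases it may hold less often.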